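I start from the drawing: `C/[CH:6]=[CH:5]/N.C/[N:4]=[CH:7]/N>>C[N:4]1[CH:7](N)[CH:6](C)[CH:5]1N`. The forecaster thought of a formal cycloaddition at once.

I sort the atoms. Partner A is `C/[CH:6]=[CH:5]/N`, which bears C5 and C6, and partner B is `C/[N:4]=[CH:7]/N`, which bears N4 and C7. C5 carries an amino group and C6 a methyl group. C7 carries an amino group and N4 a methyl group. Two bonds must form: C7-C6 and N4-C5. C5-C6 drops to a single bond. C7-N4 drops to a single bond. The product ring runs N4, C7, C6, C5 and back to N4.

Back to the forecaster. The forecaster reasoned that the amino group on C5 would make C6 the electron-rich end. It reasoned that C6 would give electrons to C7. Once that began, N4 should close onto C5. The forecaster pictured the carbon-carbon bond running ahead of the nitrogen-carbon bond. The forecaster expected C7-C6 to be fairly short at the transition state, and it expected N4-C5 to be still long.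

The amino group on C7 should weaken that carbon as a target. The forecaster argued that both partners would be rich in electrons. It inferred that push and pull would give small help. It expected the closing of so small a ring to add to the barrier above the complex. The forecaster concluded that the transition state would be central. The overall change in bonding should stand midway there.

Now I go to the calculation, one question at a time. Is there a true saddle point? The calculation finds a single imaginary frequency of 1279i cm-1.

I take C7-C6 next. The optimised structure has a C7-C6 distance of 1.74 Å at the transition state. The forecast of 2.05 Å for C7-C6 is 0.31 Å longer than the calculated value. The finished ring has a C7-C6 distance of 1.55 Å at the product end of the path.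

Then I take N4-C5. Here I find an N4-C5 distance of 2.50 Å at the transition state. The forecast of 2.45 Å for N4-C5 is 0.05 Å shorter than the calculated value and counts as a hit. The closed ring shows an N4-C5 distance of 1.48 Å at the product end of the path.

Now the bonding. Charges are IAO charges and bond orders are Wiberg bond orders in the IAO basis, at B3LYP-D3(BJ)/def2-SVP. How far have the four changing bonds come? The two new bonds stand at a bond order of 0.67 for C7-C6 at the transition state and a bond order of 0.08 for N4-C5. The other two bonds stand at a bond order of 1.10 for C5-C6 and a bond order of 1.24 for C7-N4. C7-C6 stands at 69% of its change in bond order, and N4-C5 stands at 8% of its change in bond order. The two forming bonds have made 39% of their change in bond order on average. The blind forecast that the transition state would be central does not hold: the transition state is early.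

What about the sequence along the path? Along the path N4-C5 lags behind C7-C6, and along the path the bonds change in one stage. Which bond carries the motion at the saddle point? C7-C6 makes up 74% of the stretching of the two forming bonds in the imaginary mode, and N4-C5 makes up 26% of the stretching of the two forming bonds in the imaginary mode.

Charge is my next question. How much moves between the two molecules? Partner A has given up 0.48 e of charge at the transition state, and partner B has taken up 0.48 e of charge at the transition state. I check two atoms. N4 goes from -0.35 e on N4 at the reactant end of the path to -0.62 e on N4 at the transition state. C5 goes from -0.02 e on C5 at the reactant end of the path to 0.19 e on C5 at the transition state.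

The frontier orbitals are my next stop. The gap from the HOMO of partner A to the LUMO of partner B at B3LYP-D3(BJ)/def2-SVP, 6.3 eV, is smaller than the gap from the HOMO of partner B to the LUMO of partner A at B3LYP-D3(BJ)/def2-SVP, 7.4 eV.

Now I need energies. Energies are given in electronic energy at ωB97M-V/def2-TZVP//B3LYP-D3(BJ)/def2-SVP in the gas phase, unless something else is named, and a barrier is counted from the complex of the two partners. What does it cost to bend the two partners into place? The electronic distortion energy of partner A at B3LYP-D3(BJ)/def2-SVP in the gas phase, 21.0 kcal/mol, is smaller than that of partner B, 35.3 kcal/mol. Next to that I set an electronic interaction energy of -7.5 kcal/mol between the two distorted partners at the transition state at B3LYP-D3(BJ)/def2-SVP in the gas phase.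

The two ends of the path come next. I write down a reaction energy of -2.9 kcal/mol in electronic energy between the minima at the two ends of the path at ωB97M-V/def2-TZVP//B3LYP-D3(BJ)/def2-SVP in the gas phase.

Last comes the climb from the complex. On the geometries optimised at B3LYP-D3(BJ)/def2-SVP, the saddle point's and those of the minima on both sides, the barrier in electronic energy above the complex of the two partners in the gas phase comes to 56.1 kcal/mol at B3LYP-D3(BJ)/def2-SVP, 57.7 kcal/mol at M06-2X/def2-TZVP and 55.6 kcal/mol at ωB97M-V/def2-TZVP. The blind forecast of 32.0 kcal/mol for the barrier in electronic energy above the complex of the two partners at ωB97M-V/def2-TZVP//B3LYP-D3(BJ)/def2-SVP in the gas phase lies 23.6 kcal/mol under the calculated value.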